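At the reactant end of the path, with every bond still as drawn, the reaction stands as `COCC[C@@:4]1([O:8]C)[N:9]=[N:3]1>>COCC[C:4][O:8]C.[N:9]#[N:3]`. As drawn, from left to right, this step is a loss of dinitrogen from a diazirine to a carbene.

The reactant holds a three-membered ring of C4, N9 and N3. Within that ring N9 and N3 are joined by a double bond as drawn, and each of the two nitrogens is also bonded to C4. Neither nitrogen bears any further group. C4 is the one ring carbon, and it carries no hydrogen: its four bonds go to N9, to N3, to O8 and to a methylene carbon of the side chain. O8 belongs to a methoxy group, so C4 bears an oxygen directly, and that oxygen bears a methyl group. The side chain is two methylene groups long and ends in a second methoxy group, whose oxygen carries no label.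

Reading across the arrow, the two bonds that break are C4-N9 and C4-N3, and both of them start from C4. No new link between atoms forms anywhere in the step. With both gone, the ring is open and the molecule has come apart into two species. One is dinitrogen, `[N:9]#[N:3]`, in which N9-N3 rises to a triple bond. The other is the carbene `COCC[C:4][O:8]C`, in which C4 has two bonds as drawn, one to O8 and one to the methylene carbon of the side chain. C4-O8 is drawn as a single bond in the reactant and in the carbene alike. The methoxy group on C4 and the side chain stay on that carbon from one end of the path to the other, and the second methoxy group stays at the end of the chain. How far the two breaking bonds have come at the saddle point stands in neither drawing. Every atom in these three structures carries a formal charge of zero as drawn.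

Counted from the minimum at the reactant end of the path, the energies are electronic, at B3LYP-D3(BJ)/def2-SVP in the gas phase; how far a bond has come is measured by the share made of its change in Wiberg bond order from end to end of the path. The barrier comes to 27.4 kcal/mol, the reaction energy to +0.7 kcal/mol. The saddle point in numbers: C4-N9 2.01 Å (bond order 0.53) and C4-N3 1.71 Å (bond order 0.69). At the saddle point the two breaking bonds have come 35% of their way on the mean; its class, 54 steps computed alike, has a median of 37%, with eight of ten from 31% to 42%: this step lies inside that span. Up to a reaction energy of +2.2 kcal/mol, their median, these steps make up the half with the lower reaction energies, with saddle points at a median of 35%; the other half at 41%: in this class the bonds have come less far at the saddle points of the steps with the lower reaction energies; this step is of the half with the lower reaction energies. Its class beside two others computed alike, in the order of their median reaction energies; each gives that median and the median of how far the bonds have come at the saddle points: an oxidation of a sulfide or thiophene at sulfur by a peracid, 78 steps: -41.9 kcal/mol, 26%; a hetero-Diels-Alder reaction of a diene with a heterodienophile, 617 steps: -15.4 kcal/mol, 43%; this step's class, 54 steps: +2.2 kcal/mol, 37%. Eight of ten or more of the steps of this step's class keep within 6 points of its median; allow for as much on a next step of the class; less far the lower that next step's reaction energy. On the same geometries the more reliable ωB97M-V/def2-TZVP gives this step a reaction energy of -4.7 kcal/mol. In electronic energy the step is therefore downhill, not uphill. At ωB97M-V/def2-TZVP the median reaction energy for this step's class would be about -3 kcal/mol in place of +2.2 kcal/mol, so over half of the steps counted for it are downhill, not uphill. At ωB97M-V/def2-TZVP the median reaction energy for the oxidation of a sulfide or thiophene at sulfur by a peracid would be about -52 kcal/mol in place of -41.9 kcal/mol.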